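`CCC(=O)[c:4]1[n:1][n:3][cH:6][n:5][n:9]1.[CH:10]#[CH:11]`

Bonds to make: C4-C10 and C6-C11, in this drawing: `CCC(=O)[c:4]1[n:1][n:3][cH:6][n:5][n:9]1.[CH:10]#[CH:11]>>CCC(=O)[C@@:4]12[N:1]=[N:3][C@@H:6]([N:5]=[N:9]1)[CH:11]=[CH:10]2`. The step drawn here, read from left to right, is a Diels-Alder reaction of an azine with an alkyne.

The azine is a tetrazine, a six-membered ring running C4, N1, N3, C6, N5, N9 and back to C4. Its two carbons, C4 and C6, are separated on each side by a pair of nitrogens. C4 carries a propanoyl group: a carbonyl carbon bonded to the ring, with an ethyl group beyond it. C6 carries one hydrogen. The alkyne is acetylene, with one hydrogen on each of C10 and C11.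

Two bonds form, and no bond breaks in the drawing. C10-C11 drops from a triple to a double bond. C4-N1, C4-N9, N3-C6 and N5-C6 each drop to a single bond, while N1-N3 and N9-N5 each rise to a double bond. The product is bicyclic, with C4 and C6 as bridgeheads joined by three two-atom bridges: N1-N3, N9-N5 and C10-C11. C4 now has four neighbours: the carbonyl carbon, N1, N9 and C10.

No structure was relaxed in a solvent model: each such model acts on the gas-phase geometries as they are; all barriers rest on electronic energies from B3LYP-D3(BJ)/def2-SVP; barriers are heights above the separated molecules. This step's barrier stands at 13.5 kcal/mol in a conductor-like polarizable continuum model of acetonitrile and at 15.3 kcal/mol in the SMD (solvation model based on density) continuum model of acetonitrile: the change of model shifts the barrier by +1.8 kcal/mol. Across the 57 steps counted in this class, this change of model moves the barrier by +2.0 kcal/mol in the median; +1.4 kcal/mol to +2.5 kcal/mol covers eight of ten steps; this step, itself counted, lies within that span. If a further step of this class is in question, to get the barrier in the SMD model of acetonitrile, add 2.0 kcal/mol to the one in the conductor-like model of acetonitrile, the margin being 0.6 kcal/mol, the span's greatest distance from the median; what the margin covers is the shift's spread among the counted steps, not a model's error. This step's barrier by the rule is 13.5 kcal/mol plus 2.0 kcal/mol, which is 15.5 kcal/mol; in the SMD model of acetonitrile the calculation finds 15.3 kcal/mol, a distance of 0.2 kcal/mol, inside the margin; with nothing added the gap would be 1.8 kcal/mol.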